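`[F:1][C:7][F:8].CC(C)(C)[C:5]#[C:9]c1ccccc1>>CC(C)(C)[C:5]1=[C:9](c2ccccc2)[C:7]1([F:1])[F:8]`

`[F:1][C:7][F:8].O=[N+]([O-])c1ccc([C:5]#[C:9]c2ccccc2)cc1>>O=[N+]([O-])c1ccc([C:5]2=[C:9](c3ccccc3)[C:7]2([F:1])[F:8])cc1`

The two reactions shown share their class: either one, taken from left to right as drawn, is an addition of a singlet carbene to an alkyne (a cyclopropene forms).

The one change between the two structures is the group on C5: a tert-butyl group in the tert-butyl member, a 4-nitrophenyl group in the 4-nitrophenyl member. The left-hand side of each reaction holds two separate molecules. One is the carbene `[F:1][C:7][F:8]`, the same in both members, in which C7 carries F1 and F8. The other is an alkyne, `CC(C)(C)[C:5]#[C:9]c1ccccc1` in the tert-butyl member and `O=[N+]([O-])c1ccc([C:5]#[C:9]c2ccccc2)cc1` in the 4-nitrophenyl member, with a triple bond between C5 and C9. The right-hand side of each reaction is one molecule with a three-membered ring. That ring consists of C5, C7 and C9. For both members, two bonds form, C7-C5 and C7-C9. No bond between the labelled atoms is gone: C5-C9 is triple on the left-hand side and double on the right-hand side.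

On both sides of each reaction, the varied group is attached directly to C5, an atom whose bonds change. In the tert-butyl member, the attached atom is a quaternary carbon bearing three methyl groups. In the 4-nitrophenyl member, it is a carbon of a benzene ring, and the nitro group stands para to that carbon, with the ring between it and C5.

Lower means more negative or less positive, and a lower member is named only where the two differ by more than 1.0 kcal/mol; for both members the reaction energy is taken between the separate, relaxed molecules of the two sides, right-hand side less left-hand side; the reaction energies compared are electronic ones, for the gas phase; structures are not part of the comparison: reactants and products are those optimised at B3LYP-D3(BJ)/def2-SVP for both levels.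

At M06-2X/def2-TZVP the reaction energy of the tert-butyl member is -55.5 kcal/mol and that of the 4-nitrophenyl member -53.3 kcal/mol: a difference of 2.2 kcal/mol, and the tert-butyl member lies lower.

The reaction energies at ωB97M-V/def2-TZVP are -52.7 kcal/mol (the tert-butyl member) and -50.9 kcal/mol (the 4-nitrophenyl member); the difference comes to 1.8 kcal/mol, and the lower value belongs to the tert-butyl member.

The difference, the 4-nitrophenyl member's reaction energy less the tert-butyl member's, is what a formal exchange would cost or give: the 4-nitrophenyl member's reaction forwards together with the tert-butyl member's backwards.

The tert-butyl member's reaction energy shifts by +2.8 kcal/mol between M06-2X/def2-TZVP and ωB97M-V/def2-TZVP; the 4-nitrophenyl member's shifts by +2.4 kcal/mol; that takes the difference from +2.2 kcal/mol to +1.8 kcal/mol: a change of 0.4 kcal/mol.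

For 177 pairs from 135 reactions of the class, a reaction energy shifts by 2.7 kcal/mol in the median, a difference by 0.1 kcal/mol (sizes only); eight in ten differences change by 0.3 kcal/mol at most; for the 66 pairs that can be ranked at M06-2X/def2-TZVP, the ranking at ωB97M-V/def2-TZVP is the same in 60, reversed in none and too close to call in 6; this pair was itself counted.

For one more pair from the class, carry the difference at M06-2X/def2-TZVP over unchanged; eight times out of ten the difference at ωB97M-V/def2-TZVP lies within 0.3 kcal/mol of that; of the 66 ranked pairs the ranking survives in 60; the 0.1 kcal/mol of a difference compares with 2.7 kcal/mol for a reaction energy on its own: at least double; whether either level is right in itself, these counts do not say.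

Held against that rule, this pair's difference changes by 0.4 kcal/mol, outside the rule's 0.3 kcal/mol; the tert-butyl member stays the lower member, at M06-2X/def2-TZVP and at ωB97M-V/def2-TZVP.

How often such an estimate holds was counted on some computed cases of the class; for further cases it may hold less often.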